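In `[C-:5]#[O+:1].[H]/N=C\[C:8](=O)[N:6](N)O>>[H]/N=C\[C:8](=O)[C:5](=[O:1])[N:6](N)O`, C8-C5 forms, N6-C5 forms and N6-C8 breaks. In this step, as in every member of its class, a carbon-carbon bond forms, a carbon-nitrogen bond forms, a carbon-nitrogen bond breaks and a carbon-oxygen triple bond becomes a double bond; the members are steps that start from two molecules, all from a public data set and recomputed here. Membership goes by the changing bonds and by which of them share an atom, not by what else the molecules bear; the largest member has 10 non-hydrogen atoms.

The small partner is carbon monoxide: C5 triple-bonded to O1, with the formal negative charge on C5 and the formal positive charge on O1. The other partner is an open chain. Its C8 is a carbonyl carbon, carrying a doubly bonded oxygen, an imine carbon on one side and N6 on the other. The imine carbon is double-bonded to a nitrogen that bears one hydrogen. N6 carries an amino group and a hydroxy group besides its bond to C8. C5 is the atom that takes both new bonds, and N6-C8 is the bond they replace. At the saddle point three of the four labelled atoms form a ring, and the fourth lies outside it. New in the product: C5 stands between C8 and N6 as a second carbonyl carbon, doubly bonded to O1, with the formal charges gone. C8 now bears C5 where it bore N6, N6 bears C5 where it bore C8, and two carbonyl carbons sit side by side.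

Geometries from B3LYP-D3(BJ)/def2-SVP; on them electronic energies in the gas phase, barriers from the separated molecules. -3.5 kcal/mol: by so much this step's barrier moves from B3LYP/def2-SVP, 52.5 kcal/mol, to B3LYP-D3(BJ)/def2-SVP, 49.0 kcal/mol. Of its class 68 steps are computed alike: for them that move has a median of -3.4 kcal/mol, and eight of ten lie between -4.0 kcal/mol and -2.9 kcal/mol: this step lies inside that span. What carries over to a next step computed alike is the barrier at B3LYP/def2-SVP plus the class's median, with an allowance of 0.6 kcal/mol, as an estimate of the barrier at B3LYP-D3(BJ)/def2-SVP: the sum lay that near in eight of ten or more of the steps counted. This step's own barriers, 52.5 kcal/mol at B3LYP/def2-SVP and 49.0 kcal/mol at B3LYP-D3(BJ)/def2-SVP, differ by 3.5 kcal/mol; the sum with the median, 49.1 kcal/mol, is 0.1 kcal/mol off, within the allowance. This step is itself among the 68 steps counted.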